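`O=[C:7]1[CH2:9][C@H:5](c2c(F)c(F)c(F)c(F)c2F)[O:1]1>>O=[C:7]=[O:1].Fc1c(F)c(F)c([CH:5]=[CH2:9])c(F)c1F`

`O=[C:7]1[CH2:9][C@H:5](c2ccncc2)[O:1]1>>O=[C:7]=[O:1].c1cc([CH:5]=[CH2:9])ccn1`

Each of the two reactions drawn here, read from left to right, is a loss of carbon dioxide from a beta-lactone ([2+2] cycloreversion to an alkene).

The one change between the two structures is the aromatic group on C5, an atom that loses a bond in the reaction. The pentafluorophenyl member carries a benzene ring with fluorine on all five free positions. The 4-pyridyl member carries a pyridine ring, joined through the carbon opposite its ring nitrogen. Everything else is shared. Each starting molecule has a four-membered ring made of O1, C7, C9 and C5. C7 is the carbonyl carbon and holds a second oxygen outside the ring, C9 is a plain methylene, and C5 bears one hydrogen beside its aromatic group. The reaction cuts this ring at two opposite bonds: C9-C7 breaks and C5-O1 breaks. No bond forms between atoms that started apart. C9-C5 rises to a double bond. O1-C7 rises to a double bond. The bond from C5 to the aromatic group stays as drawn, and so do the bonds inside that group. C7 leaves with both its oxygens as carbon dioxide. C5 and C9 stay behind as a vinyl group on the aromatic ring. The pentafluorophenyl member thus gives the alkene with pentafluorophenyl on C5, and the 4-pyridyl member gives the alkene with 4-pyridyl on C5.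

Either member's barrier starts from the reactant at its lowest located minimum; no structure is optimised anew in the solvent model: the geometries are the gas-phase ones; two barriers that lie 1.0 kcal/mol or less apart count as too close to call; electronic energy and the level B3LYP-D3(BJ)/def2-SVP hold for every barrier here.

In the gas phase the calculation gives 34.1 kcal/mol for the pentafluorophenyl member and 35.2 kcal/mol for the 4-pyridyl member; between the two lies a gap of 1.1 kcal/mol, the pentafluorophenyl member being the lower.

The pentafluorophenyl member comes to a barrier of 30.4 kcal/mol in a conductor-like polarizable continuum model of acetonitrile, the 4-pyridyl member to one of 31.4 kcal/mol; at 1.0 kcal/mol apart the two are too close to call.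

With the change of medium the pentafluorophenyl member's barrier moves by -3.7 kcal/mol and the 4-pyridyl member's by -3.8 kcal/mol; the 4-pyridyl member's barrier less the pentafluorophenyl member's makes a gap of +1.1 kcal/mol before the change and of +1.0 kcal/mol after, a move of 0.1 kcal/mol.

Among 196 counted pairs that 106 reactions of the class form, 4.3 kcal/mol is the median size of a barrier's move and 1.4 kcal/mol that of a gap's; eight of ten gaps move by 3.1 kcal/mol or less; among the 151 pairs with a called gap in the gas phase the order is the same in the conductor-like model of acetonitrile for 140, the other way round for none and too close to call for 11; the count holds this pair too.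

If a further pair of this class is in question, the gap in the gas phase stands for the gap in the conductor-like model of acetonitrile, give or take 3.1 kcal/mol in eight cases of ten; against a gap's 1.4 kcal/mol, a barrier's own median move is 4.3 kcal/mol: twice as much or more; what is counted is how the change of medium carries through a pair, not the error of the continuum model.

For this pair the gap's move is 0.1 kcal/mol: within the 3.1 kcal/mol of eight in ten; and the order that is called in the gas phase cannot be called in the conductor-like model of acetonitrile.

How often such an estimate holds was counted on some computed cases of the class; for further cases it may hold less often.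

B3LYP-D3(BJ)/def2-SVP puts the gas-phase barriers too low: on the same geometries ωB97M-V/def2-TZVP gives 41.4 kcal/mol for the pentafluorophenyl member and 42.0 kcal/mol for the 4-pyridyl member.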